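How much energy does it take to close a five-membered ring across an aldehyde carbonyl group?

Start from the drawing: `CC(=O)[C:2]#[N+:1][S-:3].c1coc([CH:4]=[O:6])n1>>CC(=O)[C:2]1=[N:1][S:3][O:6][C@@H:4]1c1ncco1`.

The step drawn here, read from left to right, is a 1,3-dipolar cycloaddition of a nitrile sulfide to a carbonyl group.

This way round is computed here as a rival to the other one; whether partners of these two kinds take it in an experiment is not said here.

For the bookkeeping, partner A is `CC(=O)[C:2]#[N+:1][S-:3]`, which bears N1, C2 and S3, and partner B is `[O:6]=[CH:4]c1ncco1`, which bears C4 and O6. On partner A an acetyl group sits on C2; on partner B an oxazole ring and a hydrogen sit on C4. Two bonds form, C2-C4 and S3-O6. C4-O6 drops to a single bond. C2-N1 is drawn triple on the left and double on the right. The new ring runs through C2, N1, S3, O6 and C4.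

How long are the two new contacts at the saddle point? The optimised structure has 1.96 Å for C2-C4 and 2.37 Å for S3-O6 at the transition state. The ring closes with a C2-C4 distance of 1.55 Å at the product end of the path and an S3-O6 distance of 1.72 Å.

Next, the bonding. Bond orders are Wiberg bond orders in the IAO basis and charges are IAO charges, at B3LYP-D3(BJ)/def2-SVP. How far has each new bond come at that point? C2-C4 has made 49% of its change in bond order at the transition state, and S3-O6 has made 37% of its change in bond order. The two old bonds show a C2-N1 bond order of 1.97 and a C4-O6 bond order of 1.47.

Is there an intermediate on the way, and where does the saddle point lie along the path? The path has a single stage. The two forming bonds have made 43% of their change in bond order on average at the transition state, and this is a central transition state.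

Now the height of the climb. Barriers are counted from the separated molecules; unless something else is named they are given in electronic energy, in the gas phase, at ωB97M-V/def2-TZVP//B3LYP-D3(BJ)/def2-SVP. From the calculation comes a 13.0 kcal/mol barrier in electronic energy above the separated molecules at ωB97M-V/def2-TZVP//B3LYP-D3(BJ)/def2-SVP in the gas phase.

What does it cost to bend each partner into shape? The electronic distortion energy of partner A at B3LYP-D3(BJ)/def2-SVP in the gas phase, 22.7 kcal/mol, is larger than that of partner B, 11.8 kcal/mol. Written out as a balance, the 22.7 kcal/mol of electronic energy to distort partner A, the 11.8 kcal/mol of electronic energy to distort partner B and the electronic interaction energy of -24.0 kcal/mol between them add up to the barrier of 10.5 kcal/mol in electronic energy above the separated molecules at B3LYP-D3(BJ)/def2-SVP in the gas phase.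

And where does the step end? The calculation arrives at a reaction energy in electronic energy between the separate, relaxed molecules of the two sides at ωB97M-V/def2-TZVP//B3LYP-D3(BJ)/def2-SVP in the gas phase that comes to -33.3 kcal/mol.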